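Which bonds have to be made and broken in `[CH:1]#[N+:5][CH2-:6].CC(C)(C)[CH:3]=[C:9](C)C>>CC(C)(C)[C@H:3]1[CH2:6][N:5]=[CH:1][C:9]1(C)C`, and what barrier does the calculation give for the step?

The step drawn here, read from left to right, is a 1,3-dipolar cycloaddition of a nitrile ylide to an alkene.

C1-C9 and C6-C3 are the two new bonds, and no bond is drawn as breaking outright. C9-C3 drops to a single bond, and the triple bond at C1 becomes a double bond to nitrogen. The nitrile ylide is `[CH:1]#[N+:5][CH2-:6]`: C1 is a terminal carbon with one hydrogen, N5 carries the formal positive charge, and C6 is a methylene end with the formal negative charge. The alkene is `C[C:9](C)=[CH:3]C(C)(C)C`: C3 bears one hydrogen and a tert-butyl group, and C9 bears two methyl groups. The product `CC(C)(C)[C@H:3]1[CH2:6][N:5]=[CH:1][C:9]1(C)C` is a neutral five-membered ring. In it, C1 is a ring carbon with one hydrogen and a double bond to N5, C6 is a ring methylene, C3 is a stereocentre as drawn with its hydrogen and tert-butyl group, and C9 is a quaternary carbon with its two methyl groups.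

Counted from the separated molecules: electronic energies, gas phase, geometries from B3LYP-D3(BJ)/def2-SVP throughout. Between M06-2X/def2-TZVP and ωB97M-V/def2-TZVP this step's barrier moves by -0.5 kcal/mol: from 12.4 kcal/mol to 11.9 kcal/mol. In its class 250 steps are computed alike, median move -0.2 kcal/mol; the middle eight tenths reach from -0.5 kcal/mol to +0.1 kcal/mol: this step lies at the lower edge of that span. A small median move, -0.2 kcal/mol: the allowance is what to mind; for a next step computed alike expect the barrier at ωB97M-V/def2-TZVP within 0.3 kcal/mol of its barrier at M06-2X/def2-TZVP plus the class's median: eight of ten or more of the steps counted came within the allowance. The bare distance between this step's two barriers is 0.5 kcal/mol; adding the median gives 12.2 kcal/mol and leaves 0.3 kcal/mol: within the allowance. The 250 steps counted do not include this step.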